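Notes to self, two reactions to keep straight: `[CH2:9]=[O+:6][O-:2].Fc1ccccc1C[OH:5]>>Fc1ccccc1C[O:5][CH2:9][O:6][OH:2]` and `[CH2:9]=[O+:6][O-:2].COC(=O)CC[OH:5]>>COC(=O)CC[O:5][CH2:9][O:6][OH:2]`.

The two reactions shown share their class: either one, taken from left to right as drawn, is an addition of the O-H bond of a single water or alcohol molecule across a carbonyl oxide, computed in the gas phase.

Same in both reactions: the left-hand side has the carbonyl oxide `[CH2:9]=[O+:6][O-:2]`, with C9 double-bonded to the positively charged O6 and O6 singly bonded to the negatively charged O2, plus one alcohol carrying the O5-H5 bond. The right-hand side has one neutral molecule holding the unbranched chain O5, C9, O6, O2, H5. Two bonds are new there, C9-O5 and O2-H5. The O5-H5 bond is gone, and C9-O6 drops to a single bond. What changes from one member to the other is the group on the alcohol's methylene carbon, the carbon bonded to O5. The 2-fluorophenyl member has a benzene ring there, attached through the ring carbon next to the one bearing fluorine: `[OH:5]Cc1ccccc1F` on the left, `[OH:2][O:6][CH2:9][O:5]Cc1ccccc1F` on the right. The (methoxycarbonyl)methyl member has a methylene carbon there, bonded in turn to the ester group: `COC(=O)CC[OH:5]` on the left, `COC(=O)CC[O:5][CH2:9][O:6][OH:2]` on the right. On both sides of both reactions the group stands on none of the atoms whose bonds change but on a neighbour of one of them, with that methylene carbon between it and O5.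

Two reaction energies within 1.0 kcal/mol of each other are too close to call; otherwise the more negative one is named as the lower; the four reaction energies are computed at B3LYP-D3(BJ)/def2-SVP for the gas phase; the four numbers rest on the structures optimised at B3LYP-D3(BJ)/def2-SVP, on which the harmonic frequencies are computed at the same level; one definition serves both members: right-hand side less left-hand side, taken between the separate, relaxed molecules of the two sides; in the free energies the temperature is 298.15 K and each molecule is an ideal gas at 1 atm; a product that is one molecule has less free motion than the two reactants had, and only the free energy counts that loss of entropy. In electronic energy the 2-fluorophenyl member shows a reaction energy of -55.8 kcal/mol, the (methoxycarbonyl)methyl member one of -55.3 kcal/mol; neither is named as the lower, since 0.5 kcal/mol is too close to call. The 2-fluorophenyl member has a reaction energy of -40.2 kcal/mol in free energy, the (methoxycarbonyl)methyl member one of -38.9 kcal/mol; the difference comes to 1.3 kcal/mol, and the lower value belongs to the 2-fluorophenyl member. The difference, the (methoxycarbonyl)methyl member's reaction energy less the 2-fluorophenyl member's, is itself a reaction energy: that of a formal exchange, the (methoxycarbonyl)methyl member's reaction run forwards and the 2-fluorophenyl member's run backwards. On going from electronic energy to free energy the reaction energy of the 2-fluorophenyl member shifts by +15.6 kcal/mol, the one of the (methoxycarbonyl)methyl member by +16.4 kcal/mol; the difference between the two changes by 0.8 kcal/mol, from +0.5 kcal/mol to +1.3 kcal/mol. Within the class (156 counted pairs from 119 reactions), signs aside, the median is 15.4 kcal/mol for a reaction energy's shift and 0.6 kcal/mol for a difference's change, and 1.3 kcal/mol bounds the change in eight pairs out of ten; for the 99 pairs that can be ranked in electronic energy, the ranking in free energy is the same in 90, reversed in 1 and too close to call in 8; this pair was itself counted for the class. On a further pair from this class, take the difference in free energy to be its value in electronic energy: within 1.3 kcal/mol of that value eight times out of ten; the ranking is kept in 90 of 99 ranked pairs; a difference changes by 0.6 kcal/mol in the median, a reaction energy on its own shifts by 15.4 kcal/mol: at least twice as much; the counts compare one setting with the other and give no verdict on the harmonic treatment. Held against that rule, this pair's difference changes by 0.8 kcal/mol, within the rule's 1.3 kcal/mol; the call is too close in electronic energy; in free energy the lower reaction energy belongs to the 2-fluorophenyl member.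

How often such an estimate holds was counted on some computed cases of the class; for further cases it may hold less often.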